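You stand today where the forecaster stood. It had the structures, the bonds that change, the level and the medium, and it had no number from the calculation. Here is the step as drawn: `[CH:8]#[N+:6][S-:5].CC(=O)O[C:4]1=[CH:2]CCCC1>>CC(=O)O[C@:4]12CCCC[C@H:2]1[S:5][N:6]=[CH:8]2`. As drawn, from left to right, this step is a 1,3-dipolar cycloaddition of a nitrile sulfide to an alkene. Partner A is `[CH:8]#[N+:6][S-:5]`, which bears S5, N6 and C8, and partner B is `CC(=O)O[C:4]1=[CH:2]CCCC1`, which bears C2 and C4.

Read the drawing atom by atom. In partner A, C8 carries one hydrogen and a triple bond to N6, N6 bears the positive charge, and S5 bears the negative one. Partner B is a six-membered ring with a double bond between C4 and C2. C4 carries the ester oxygen, and C2 carries one hydrogen. What has to happen? Two bonds must form, C8-C4 and S5-C2. C4-C2 drops to a single bond, and the product draws C8-N6 as a double bond. The product as drawn has a five-membered ring fused to a six-membered ring.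

What could you reason from this alone? The forecaster reasoned that a narrow orbital gap between the partners should hold the barrier down. It thought that bending the linear dipole would cost energy, and that the new quaternary centre at C4 would add to that cost. The forecaster argued that the sulfur bond should be the longer of the two forming bonds because sulfur is the larger atom. It expected both forming bonds to be stretched well beyond their final lengths. It guessed one figure for the barrier and one for each forming bond, and it pictured a central transition state.

Now open the calculation. How high is the climb? The level is B3LYP-D3(BJ)/def2-TZVP//B3LYP-D3(BJ)/def2-SVP in the gas phase and the energies are given in enthalpy, unless something else is named; a barrier is counted from the separated molecules. The path runs in one stage, and the saddle point has a single imaginary frequency of 387i cm-1. On the geometries optimised at B3LYP-D3(BJ)/def2-SVP, the saddle point's and those of the minima on both sides, the barrier in enthalpy above the separated molecules in the gas phase comes to 6.8 kcal/mol at B3LYP-D3(BJ)/def2-SVP, 10.7 kcal/mol at M06-2X/6-31G(d), 11.4 kcal/mol at ωB97X-D/def2-SVP, 14.2 kcal/mol at ωB97X-D/def2-TZVP and 9.7 kcal/mol at B3LYP-D3(BJ)/def2-TZVP. The blind forecast of 13.0 kcal/mol for the barrier in enthalpy above the separated molecules at B3LYP-D3(BJ)/def2-TZVP//B3LYP-D3(BJ)/def2-SVP in the gas phase lies 3.3 kcal/mol over the calculated value.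

What does each partner pay for the shape it takes at the saddle point? The electronic distortion energy of partner A at B3LYP-D3(BJ)/def2-SVP in the gas phase, 15.8 kcal/mol, is larger than that of partner B, 10.4 kcal/mol. Set against those costs stands an electronic interaction energy of -19.8 kcal/mol between the two distorted partners at the transition state at B3LYP-D3(BJ)/def2-SVP in the gas phase. For the step as a whole, the calculation has a reaction energy of -38.7 kcal/mol in enthalpy between the separate, relaxed molecules of the two sides at B3LYP-D3(BJ)/def2-TZVP//B3LYP-D3(BJ)/def2-SVP in the gas phase.

Next, the geometry. Start from the finished ring: the optimised structures have C8-C4 measuring 1.53 Å at the product end of the path and C8-C4 measuring 2.19 Å at the transition state. The forecast of 2.30 Å for C8-C4 is 0.11 Å longer than the calculated value and counts as a hit. Turn to the bond at sulfur, and you find S5-C2 measuring 1.86 Å at the product end of the path and S5-C2 measuring 2.80 Å at the transition state. The forecast of 2.50 Å for S5-C2 is 0.30 Å shorter than the calculated value.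

How far have the bonds come at the saddle point? The bond orders are of Wiberg's kind, in the IAO basis and the charges are IAO charges, at B3LYP-D3(BJ)/def2-SVP. For the two new bonds, you read a bond order of 0.31 for C8-C4 at the transition state and a bond order of 0.27 for S5-C2. For the two bonds already present, you read a bond order of 2.21 for C8-N6 and a bond order of 1.53 for C4-C2. C8-C4 stands at 32% of its change in bond order, and S5-C2 stands at 28% of its change in bond order. The calculation also gives a synchronicity of 0.93 at the transition state. The two forming bonds have made 30% of their change in bond order on average at the transition state. The blind forecast that the transition state would be central does not hold: the transition state is early. B3LYP-D3(BJ)/def2-TZVP puts this step's reaction energy too high: on the same geometries ωB97M-V/def2-TZVP gives -49.2 kcal/mol in enthalpy.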